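Which bonds give way when `CCC[C@H]1CC(=O)O1` fragments by loss of carbon dioxide and by loss of a ketene, what barrier does each path have, and what sets the two transition states apart?

The molecule is a lactone with a four-membered ring. In `CCC[C@H:9]1[CH2:4][C:8](=O)[O:1]1` the ring oxygen O1 is bonded to the carbonyl carbon C8 and to C9. C9 bears the propyl group and one hydrogen. C4 is a methylene group between C9 and C8, and C8 also carries the carbonyl oxygen outside the ring.

Two opposite pairs of ring bonds can go. The first path is `CCC[C@H:9]1[CH2:4][C:8](=O)[O:1]1>>CCC[CH:9]=[CH2:4].O=[C:8]=[O:1]`. Here C4-C8 and C9-O1 break, C4-C9 rises to a double bond, and O1-C8 rises to a double bond. The fragments are the alkene `C=CCCC` and carbon dioxide `O=C=O`. The second path is `CCC[C@H:9]1[CH2:4][C:8](=O)[O:1]1>>CCC[CH:9]=[O:1].O=[C:8]=[CH2:4]`. Here C4-C9 and O1-C8 break, C4-C8 rises to a double bond, and C9-O1 rises to a double bond. The fragments are the aldehyde `CCCC=O` and the ketene `C=C=O`. The bonds that break on one path are the bonds that gain order on the other.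

From these structures the forecaster reasoned that carbon dioxide would be an exceptionally stable fragment with a strong pull on the first path. It pictured a polar transition state there, with positive character at C9 that the propyl group should stabilise. The forecaster thought that ketene would bring far less stability to the second path. It also expected no comparable stabilisation of charge there. The forecaster expected that the loss of carbon dioxide path would have the lower barrier, and it expected a clear gap between the two.

For every energy that follows, the level is ωB97M-V/def2-TZVP//B3LYP-D3(BJ)/def2-SVP in the gas phase and the energies are given in electronic energy, unless something else is named; a barrier is counted from the reactant at its lowest located minimum. The blind forecast that the loss of carbon dioxide path would have the lower barrier holds: the barrier in electronic energy above the reactant at its lowest located minimum at ωB97M-V/def2-TZVP//B3LYP-D3(BJ)/def2-SVP in the gas phase on the loss of a ketene path, 57.8 kcal/mol, is higher than that on the loss of carbon dioxide path, 40.5 kcal/mol. As for the size of the gap, the blind forecast of 13.0 kcal/mol for the gap by which the loss of carbon dioxide path would lie below the other, both barriers taken in electronic energy above the reactant at its lowest located minimum at ωB97M-V/def2-TZVP//B3LYP-D3(BJ)/def2-SVP in the gas phase, came out 4.3 kcal/mol too small.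

With both saddle points located, the barrier in electronic energy above the reactant at its lowest located minimum at ωB97M-V/def2-TZVP//B3LYP-D3(BJ)/def2-SVP in the gas phase of the loss of a ketene path lies 17.3 kcal/mol above that of the loss of carbon dioxide path, and the loss of carbon dioxide path is favoured over the loss of a ketene path, of the paths computed. In the calculation, the reaction energy in electronic energy between the separate, relaxed molecules of the two sides at ωB97M-V/def2-TZVP//B3LYP-D3(BJ)/def2-SVP in the gas phase on the loss of a ketene path, 31.5 kcal/mol, is higher than that on the loss of carbon dioxide path, -6.2 kcal/mol. The same two saddle points also carry a second pair of energies: the barrier in electronic energy above the reactant at its lowest located minimum at B3LYP-D3(BJ)/def2-SVP in the gas phase on the loss of carbon dioxide path, 36.0 kcal/mol, is lower than that on the loss of a ketene path, 54.1 kcal/mol.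

What sets the two saddle points apart can be asked bond by bond and atom by atom, and here charges are IAO charges and bond orders are Wiberg bond orders in the IAO basis, at B3LYP-D3(BJ)/def2-SVP. Take the loss of carbon dioxide path, where the ring opens at C4-C8 and C9-O1: C9-O1 stands at 78% of its change in bond order at the transition state of the loss of carbon dioxide path, and C4-C8 stands at 41% of its change in bond order. C9-O1 is further along than C4-C8 at the transition state of the loss of carbon dioxide path, and the transition state of the loss of carbon dioxide path is central. Now take the loss of a ketene path, where the ring opens at C4-C9 and O1-C8: C4-C9 stands at 66% of its change in bond order at the transition state of the loss of a ketene path, and O1-C8 stands at 57% of its change in bond order. For this saddle point as a whole, the transition state of the loss of a ketene path is late.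

The charges on the four ring atoms set the two paths side by side. At the methylene carbon, the charge on C4 at the transition state of the loss of carbon dioxide path, -0.38 e, is more positive than that at the transition state of the loss of a ketene path, -0.47 e. At C9, the carbon with the propyl group, the charge on C9 at the transition state of the loss of carbon dioxide path, 0.12 e, is more negative than that at the transition state of the loss of a ketene path, 0.25 e. At the ring oxygen, the charge on O1 at the transition state of the loss of a ketene path, -0.41 e, is more positive than that at the transition state of the loss of carbon dioxide path, -0.52 e. C8 ends up in carbon dioxide on one path and in the ketene on the other. At this carbon, the charge on C8 at the transition state of the loss of a ketene path, 0.47 e, is more negative than that at the transition state of the loss of carbon dioxide path, 0.58 e.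

Does the charge on C8 at the transition state go along with the barrier here?

In this pair the lower barrier in electronic energy above the reactant at its lowest located minimum at ωB97M-V/def2-TZVP//B3LYP-D3(BJ)/def2-SVP in the gas phase goes with the more positive charge on C8 at the transition state.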